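`[RhH2+:3]<-1<-2(<-[P:6](C)(C)CC[P:4]2(C)C)(<-[OH]C)<-[CH:2](C[C@@H](c2cocc2)Nc2ccc(Cl)cc2)=[CH2:5]1`

Begin with what does not change, at the far end of the chain. A furan ring and a chlorophenyl ring, the latter through an amine nitrogen, sit on the same stereocentre, and that centre hangs from C2 by a methylene link. All of this simply rides along. P4 and P6 also stay on Rh3 in their chelate ring, each phosphorus with its methyl groups, and the methanol oxygen keeps its place on the metal. Now look at the whole step: `[RhH2+:3]<-1<-2(<-[P:6](C)(C)CC[P:4]2(C)C)(<-[OH]C)<-[CH:2](C[C@@H](c2cocc2)Nc2ccc(Cl)cc2)=[CH2:5]1>>[RhH+:3]<-1(<-[P:6](C)(C)CC[P:4]1(C)C)([C@@H:2]([CH3:5])C[C@@H](c1cocc1)Nc1ccc(Cl)cc1)<-[OH]C`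

The step is a hydride shift from a cationic rhodium dihydride to the end carbon of a bound alkene. What sits on the metal at the start? Rh3 carries H3 and a second hydride, which stays put throughout, and it holds C2 and C5 side-on. At the start Rh3 carries bis(dimethylphosphino)ethane and methanol, and the complex is a cation with one charge, computed without a counterion. Energies and coordinates were produced by a neural network potential, OrbMol v2.

Which atoms move? C5-H3 forms, and Rh3-H3 and Rh3-C5 pass into an agostic contact. C2 and C5 are the alkene carbons: on the product side, C2 holds Rh3 by a single bond and C5 has become a methyl end.

The drawing leaves several questions open. Must the alkene turn before H3 can reach it? At the start the alkene is already lined up with the bond from Rh3 to H3. Does H3 leave the metal for good? At the end H3 and C5 are held by Rh3 in an agostic contact that is not drawn. Do other arrangements around Rh3 compete? Forms with the ligands rearranged were not computed. How far has H3 travelled toward C5 at the top? No length is given for C5-H3 in the transition state, where the method is less certain.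

Now let the atoms tell the shape, beginning with the travelling hydrogen. In the reactant form Rh3-H3 is 1.57 Å, at the transition state 1.63 Å, in the product form 1.85 Å. Then follow the carbon that receives it. Rh3-C5 passes from 2.28 Å through 2.25 Å at the saddle point to 2.33 Å. C5-H3 is 1.19 Å in the product form. What happens to the alkene link? In the reactant form C2-C5 is 1.37 Å, at the transition state 1.42 Å, in the product form 1.49 Å. And the angle at the hydrogen? In the reactant form the angle Rh3-H3-C5 is 71°, at the transition state about 90°, in the product form 97°. Where does the other alkene carbon go? Rh3-C2 is 2.15 Å in the transition state and 2.06 Å in the product form. What do the phosphorus atoms do meanwhile? At the transition state Rh3-P6 measures 2.33 Å; it is 2.39 Å in the reactant form and 2.24 Å in the product form, while Rh3-P4 measures 2.31 Å at the saddle, against 2.26 Å in the reactant form and 2.36 Å in the product form.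

Before you read the energies, note where they come from. OrbMol v2 aims to copy ωB97M-V/def2-TZVPD, and a small network taught at this level on like steps corrected its electronic energies. Zero-point energy is left out of the electronic energies, while a hydrogen moves in this step. Barriers count from the first minimum, as gas-phase electronic energy. You face a climb of 5.7 kcal/mol to the saddle point. The barrier comes from a single starting conformer. The end lies 1.5 kcal/mol above the start, and that leaves you a return barrier of 4.2 kcal/mol. The remaining steps of the cycle were not calculated.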